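Look at what sits on the reacting carbon before any numbers. The two partners of the alcohol are drawn as `[H]/[N:6]=[C:9](\C)N(C)C` and `[H]/[N:6]=[CH:9]\C`. In each of them C9 carries a methyl group and is double-bonded to N6, which bears one hydrogen. The third position on C9 is what varies: a dimethylamino group in one member, a hydrogen in the other. The change therefore sits directly on an atom that gains a bond. The alcohol is `C[CH2:8][CH2:4][OH:2]` in both members, with H2 on O2, and with C4 and C8 next along the chain.

For the dimethylamino member the whole reaction is `[H]/[N:6]=[C:9](\C)N(C)C.C[CH2:8][CH2:4][OH:2]>>[O:2]=[CH2:4].CN(C)[C:9](C)([NH2:6])[CH2:8]C`. The reacting atoms form a ring of six atoms at the transition state. Two bonds form, C8-C9 and H2-N6, and two break, C4-C8 and O2-H2. C4-O2 rises to a double bond and leaves as formaldehyde, while C9-N6 drops to a single bond.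

The forecaster reasoned that the arrival of C8 at C9 would be the crucial event of the step. The forecaster thought that the lone pair of the amino nitrogen would feed into the double bond to N6 and would leave C9 a poorer target for C8. Four groups on C9 in that product should make the approach of C8 costly as well. The forecaster concluded that the hydrogen member should have the lower barrier and guessed a size for the gap.

Unless something else is named, an energy here is an electronic energy at ωB97M-V/def2-TZVP on geometries from B3LYP-D3(BJ)/def2-SVP in the gas phase, and a barrier is counted from the complex of the two partners. The blind forecast that the hydrogen member would have the lower barrier holds: the barrier in electronic energy above the complex of the two partners at ωB97M-V/def2-TZVP//B3LYP-D3(BJ)/def2-SVP in the gas phase for the hydrogen member, 72.4 kcal/mol, is lower than that for the dimethylamino member, 76.1 kcal/mol. On the size of the gap, the blind forecast of 7.0 kcal/mol for the gap by which the hydrogen member would lie below the other, both barriers taken in electronic energy above the complex of the two partners at ωB97M-V/def2-TZVP//B3LYP-D3(BJ)/def2-SVP in the gas phase, came out 3.3 kcal/mol too large. With the dimethylamino group on C9 in the calculation, the barrier in electronic energy above the complex of the two partners at ωB97M-V/def2-TZVP//B3LYP-D3(BJ)/def2-SVP in the gas phase of the dimethylamino member lies 3.7 kcal/mol above that of the hydrogen member.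

Now the two transition states. Charges are IAO charges and bond orders are Wiberg bond orders in the IAO basis, at B3LYP-D3(BJ)/def2-SVP. The varied group stands on C9, and the bond to ask about next is the one arriving there, C8-C9. At C9 itself, the charge on C9 at the transition state of the hydrogen member, 0.09 e, is more negative than that at the transition state of the dimethylamino member, 0.28 e. At C8, the other end of the new bond, the charge on C8 at the transition state of the dimethylamino member, -0.46 e, is more negative than that at the transition state of the hydrogen member, -0.39 e. How far has C8-C9 come? C4-C8 is further along than C8-C9 at the transition state of the dimethylamino member, and at the transition state of the hydrogen member, C8-C9 is less advanced than C4-C8.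

Next comes H2, passing from O2 to N6. O2-H2 and H2-N6 are about equally far along at the transition state of the dimethylamino member, and O2-H2 and H2-N6 are about equally far along at the transition state of the hydrogen member. Set against the carbon chain, H2-N6 is further along than C4-C8 at the transition state of the dimethylamino member, and at the transition state of the hydrogen member, H2-N6 is further along than C4-C8.

For the step as a whole, the mean share of their change in bond order that the four forming and breaking bonds have made at the transition state of the hydrogen member, 60%, is smaller than that at the transition state of the dimethylamino member, 70%. The transition state of the dimethylamino member is late, and the transition state of the hydrogen member is central. The two members are about the same in the charge on H2 and the synchronicity, all at the transition state. On the alcohol side, the charge on O2 at the transition state of the dimethylamino member, -0.48 e, is more positive than that at the transition state of the hydrogen member, -0.51 e, and the charge on C4 at the transition state of the dimethylamino member, 0.10 e, is more positive than that at the transition state of the hydrogen member, 0.06 e. At the end of the path, the reaction energy in electronic energy between the minima at the two ends of the path at ωB97M-V/def2-TZVP//B3LYP-D3(BJ)/def2-SVP in the gas phase for the dimethylamino member, 17.1 kcal/mol, is higher than that for the hydrogen member, 3.7 kcal/mol. At N6, where H2 arrives, the charge on N6 at the transition state of the dimethylamino member, -0.46 e, is more negative than that at the transition state of the hydrogen member, -0.39 e.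

Does the charge on N6 at the transition state go along with the barrier here?

In this pair the lower barrier in electronic energy above the complex of the two partners at ωB97M-V/def2-TZVP//B3LYP-D3(BJ)/def2-SVP in the gas phase goes with the less negative charge on N6 at the transition state.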